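The forecaster could see the structures, the bonds that change, the level and the medium; it could see no number from the calculation. The step as drawn is `c1c(C(=O)C(N2C[C@@H]3CN(C(=O)c4ccccc4)C[C@@H]3C2)=O)c2c(cn[c:1](c2[nH]1)[Cl:3])OC.[NH:7]1CCCC1>>C1N(C(c2ccccc2)=O)C[C@@H]2CN(C(=O)C(=O)c3c[nH]c4[c:1]([NH+:7]5CCCC5)ncc(OC)c43)C[C@@H]21.[Cl-:3]`. In the product N7 is bonded to C1 and Cl3 stands apart as chloride: C1-N7 forms and C1-Cl3 breaks. The step is an attack of a neutral amine on a chlorine-bearing heteroaryl carbon.

The forecaster reasoned that C1 stood next to the ring nitrogen, which could take up the negative charge. In the forecaster's view the keto-amide group should add a further pull, while the methoxy group and the pyrrole ring should work against it. The forecaster judged the ring only moderately activated. In the gas phase a neutral amine and a neutral ring would have to separate charge with nothing to stabilise it. The forecaster pictured nitrogen attack and chloride departure coupled in one act. That cost should be offset in part by weak contacts from the pyrrole hydrogen and the incoming nitrogen's hydrogen to the departing chloride. The forecaster reasoned that a poorly stabilised ion pair on the product side would make the transition state fairly late. It argued that C1-N7 should be substantially formed there, and that C1-Cl3 should be clearly stretched since chloride had to begin leaving to carry away the charge.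

OrbMol v2 (a neural network potential) produced both energies and geometries. The scale is gas-phase electronic energy, from the isolated molecules.

How high is the climb? The step comes out with a barrier of 23.0 kcal/mol. The blind guess of 30.0 kcal/mol for the barrier was 7.0 kcal/mol too high. A single starting conformer stands behind the barrier.

Now the transition state itself, and what the two bonds look like there. For these bonds, Wiberg bond orders and charges were taken from GFN2-xTB. The structure carries C1-N7 with a bond order of 0.52 at the saddle point and C1-Cl3 with a bond order of 0.68. Between the two molecules, the substrate has taken up electron density at the saddle point, and the pyrrolidine has given up electron density at the saddle point.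

Next come the lengths, beginning on the nitrogen side. The saddle point has C1-N7 measuring 1.77 Å at the transition state. The forecast of 1.70 Å for C1-N7 ended up 0.07 Å too short. The product shows C1-N7 at 1.46 Å at the path's product end.

On the chlorine side, the reactant has C1-Cl3 measuring 1.74 Å at the start of the path. The saddle point has C1-Cl3 at 1.98 Å at the saddle point. The guess of 2.20 Å for C1-Cl3 turned out 0.22 Å too long. The potential aims to copy ωB97M-V/def2-TZVPD. To match DFT on similar steps, the energy of the saddle point was lowered by three tenths of a kcal/mol.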